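The groups at the reacting atoms can be read straight off the drawn reaction: `C/[N:5]=[N+:3](\C)[N-:6]C(=O)C(F)(F)F.C[C:2](CC#N)=[CH2:9]>>C[N:5]1[N:3](C)[N:6](C(=O)C(F)(F)F)[C@@:2](C)(CC#N)[CH2:9]1`. As drawn, from left to right, this step is a 1,3-dipolar cycloaddition of an azimine to an alkene. The azimine `C/[N:5]=[N+:3](\C)[N-:6]C(=O)C(F)(F)F` is an open chain of three nitrogens. N5, at one end, carries a methyl group and is double-bonded to N3. N3, the middle atom, carries a second methyl group and the formal positive charge. N6, at the other end, carries the formal negative charge and a trifluoroacetyl group, attached through its carbonyl carbon. The alkene `[CH2:9]=[C:2](C)CC#N` has two unlike ends. C9 is a methylene end with two hydrogens. C2 has no hydrogen and carries a methyl group and a cyanomethyl group. Two bonds form, one at each end of the nitrogen chain. In N5-C9, the methyl-bearing end nitrogen bonds to the methylene end of the alkene. In N6-C2, the acylated end nitrogen bonds to the disubstituted alkene carbon. N5-N3 drops to a single bond, and so does C9-C2. The product `C[N:5]1[CH2:9][C@:2](C)(CC#N)[N:6](C(=O)C(F)(F)F)[N:3]1C` has a new five-membered ring of three nitrogens and two carbons, and it carries no formal charges. C2 is now a stereocentre, bearing N6, C9, the methyl group and the cyanomethyl group. C9 is now a ring methylene between N5 and C2.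
Both barriers count from the separated molecules, at B3LYP-D3(BJ)/def2-SVP in the gas phase, with geometries and harmonic frequencies of that level; in this class two molecules meet at the saddle point. To the electronic barrier is added the change in zero-point energy, the energy that a molecule's vibrations keep even at absolute zero. In electronic energy the barrier is 3.5 kcal/mol, with zero-point energy 5.1 kcal/mol: this step's correction comes to +1.6 kcal/mol. 198 steps of the class are counted: their median correction is +1.6 kcal/mol, and four of five run from +1.2 kcal/mol to +2.0 kcal/mol; this step's correction lies inside that range. Adding 1.6 kcal/mol to the electronic barrier of each of these steps gave the one with zero-point energy to within 0.4 kcal/mol in at least four cases in five: the margin to keep. 3.5 kcal/mol plus 1.6 kcal/mol makes 5.1 kcal/mol; computed: 5.1 kcal/mol; the gap, 0.0 kcal/mol, lies inside the margin. On the same geometries the more reliable ωB97M-V/def2-TZVP gives this step an electronic barrier of 13.2 kcal/mol.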